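Exam question: follow the step `CCOC(=O)[C@@H:4](C)[c:8]1[n:3][o:7][c:6](=O)[o:2]1>>CCOC(=O)[C@@H:4](C)[N:3]=[C:8]=[O:2].O=[C:6]=[O:7]` from its reactant end to its product end, and state where its transition state lies, how high its barrier stands and in what sequence its bonds change.

Bonds to make and break: C4-N3 forms, and C4-C8, N3-O7 and C6-O2 break. As drawn, from left to right, this step is a loss of carbon dioxide from a dioxazolone to an isocyanate (the Lossen type).

The reactant `CCOC(=O)[C@@H:4](C)[c:8]1[n:3][o:7][c:6](=O)[o:2]1` holds a five-membered ring. In that ring C8 is bonded to N3 and O2, N3 is bonded to O7, and C6 is bonded to O7 and O2. C6 also carries a carbonyl oxygen outside the ring. C4 stands outside the ring on C8, and it bears a hydrogen, a methyl group and the ethyl ester group. Neither the methyl group nor the ester group carries a bond that changes as drawn.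

The drawn products divide these atoms. C8, N3 and O2 end in the isocyanate `CCOC(=O)[C@@H:4](C)[N:3]=[C:8]=[O:2]`, where C4 is bonded to N3. C6 and O7 end in carbon dioxide `O=[C:6]=[O:7]`, along with the carbonyl oxygen on C6. C8-O2 rises to a double bond, and O7-C6 rises to a double bond.

Bond orders are Wiberg bond orders in the IAO basis. Unless something else is named, an energy here is an electronic energy at B3LYP-D3(BJ)/def2-SVP in the gas phase, and a barrier is counted from the minimum at the reactant end of the path.

The atoms to watch are C4, N3, O7 and O2. In the calculation, at 2% of the stretch of the path in which the bonds change the electronic energy at B3LYP-D3(BJ)/def2-SVP in the gas phase is 8.4 kcal/mol above the minimum at the reactant end of the path, with C4-N3 at 2.42 Å (bond order 0.01), C4-C8 at 1.52 Å (0.97), N3-O7 at 1.47 Å (0.94), C6-O2 at 1.57 Å (0.78).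

Where does the transition state lie? The transition state lies at 39% of the stretch of the path in which the bonds change. What do N3-O7 and C6-O2 look like at that position? At 39% of the stretch of the path in which the bonds change the electronic energy at B3LYP-D3(BJ)/def2-SVP in the gas phase is 37.8 kcal/mol above the minimum at the reactant end of the path, with C4-N3 at 2.22 Å (bond order 0.13), C4-C8 at 1.57 Å (0.80), N3-O7 at 1.92 Å (0.35), C6-O2 at 2.20 Å (0.17).

How much energy does the step need to reach it? The path carries a barrier in electronic energy above the minimum at the reactant end of the path at B3LYP-D3(BJ)/def2-SVP in the gas phase that comes to 37.8 kcal/mol. Right beside it stands a barrier in electronic energy above the minimum at the reactant end of the path at ωB97M-V/def2-TZVP//B3LYP-D3(BJ)/def2-SVP in the gas phase that comes to 41.8 kcal/mol.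

How far have the bond changes come there? Judged by how far the bond changes have come at the transition state, 45% on average (under 40% early, over 60% late), the transition state is central; the per cent of the stretch says where it lies on the way, which is another measure.

Do the bonds change together or one after the other? Along the path N3-O7 changes before C4-N3, and along the path C6-O2 changes before C4-C8. In the same way, along the path C6-O2 changes before C4-N3, and along the path C4-C8 lags behind N3-O7. Along the path the bonds change in one stage.

The bonds at C4 are the ones to read next. Along the computed path, at 100% of the stretch of the path in which the bonds change the electronic energy at B3LYP-D3(BJ)/def2-SVP in the gas phase is 14.6 kcal/mol below the minimum at the reactant end of the path, with C4-N3 at 1.55 Å (bond order 0.85), C4-C8 at 2.07 Å (0.08), N3-O7 at 2.81 Å (0.00), C6-O2 at 2.58 Å (0.01).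

The point at 100% of that stretch is not the path's end: its energy stands 32.1 kcal/mol above the minimum at the product end of the path. The step has a reaction energy in electronic energy between the minima at the two ends of the path at B3LYP-D3(BJ)/def2-SVP in the gas phase that comes to -46.7 kcal/mol.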